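I begin with the rings. Compound P, `[c:10]1([c:2]2[n:7]c(c(n2cc([cH:4]1)Cl)[N+](=O)[O-])CS(=O)(=O)c1ccccc1)-[c:3]1[c:5]([F:8])cc(c[cH:1]1)F`, has a five-membered ring and a six-membered ring fused through a shared nitrogen. A single bond joins a difluorophenyl ring to C10 of that pair. The five-membered ring carries a nitro group and a phenylsulfonylmethyl arm, and the six-membered ring carries a chlorine. Compound Q, `c1([cH:13][c:17]([c:11]2c(ncnn12)[NH2:16])-[c:19]1[cH:12]cc(F)c[c:20]1[F:18])[C@H]1[C@@H]([C@H](O)[C@@H](CO)O1)O`, also has a five-membered ring and a six-membered ring sharing a nitrogen. Its six-membered ring holds three nitrogens and an amino group, and a sugar ring hangs on its five-membered ring. A single bond joins the same difluorophenyl ring to C17. I see the same aryl partner on a fused pair in both drawings. The host differs: C10 lies in a six-membered ring, and C17 lies in a five-membered ring. In each the step is a biaryl-type turn through the plane. I now need numbers for both turns. Energies and geometries were taken from OrbMol v2, which is a neural network potential. I take compound P first. Of the four atoms beside the axis of compound P, C4 bears a hydrogen, C2 belongs to a fused ring, C1 bears a hydrogen and C5 bears a fluorine. At the transition state C2 of compound P faces C1 and C4 faces C5. The twist about C10-C3 of compound P goes from about 45° at the start to 2° in the transition structure and to about 40° at the end. I note that N7 is bonded to C2, and that H1 sits on C1. Where C2 of compound P passes C1, the nearest approach is N7···H1 at 2.06 Å. On the edge where C4 of compound P faces C5, the closest contact at the transition state is H4···F8 at 1.99 Å. At the start C10-C3 of compound P is 1.48 Å, at the saddle point 1.49 Å, at the end 1.48 Å. Barriers start from the starting form, as gas-phase electronic energy. I find a climb of 3.6 kcal/mol to the saddle point for compound P. A single starting conformer stands behind each barrier. The end minus the start of compound P is 0.0 kcal/mol, too little to call one the lower. I turn to the other drawing. Of the four atoms beside the axis of compound Q, C12 bears a hydrogen, C20 bears a fluorine, C13 bears a hydrogen and C11 belongs to a fused ring. At the saddle point C20 of compound Q faces C13 and C12 faces C11. At the transition state the twist about C19-C17 of compound Q comes to 20°; it is about 55° at the start and about 55° at the end. On the edge where C20 of compound Q faces C13, the closest contact at the saddle point is F18···H13 at 2.13 Å. I trace H16 to the amino nitrogen, whose ring carbon is bonded to C11. Where C12 of compound Q passes C11, the nearest approach is H12···H16 at 1.74 Å. The angle C19-C17-C13 of compound Q is 126° at the start, 122° in the transition state and 126° at the end. The same count yields a 13.1 kcal/mol barrier for compound Q. The end minus the start of compound Q is 0.1 kcal/mol, too little to call one the lower. I set the two energies side by side. The barrier of compound Q is 9.5 kcal/mol higher than that of compound P. I look again at both drawings. These are different molecules, so a gap in barrier need not come from the axis alone. Now I think about the path itself. One transition state was located in each molecule, and others may exist. My last note concerns the energies. The potential imitates ωB97M-V/def2-TZVPD.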